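Let us begin with what the forecaster can see: the structures, the bonds that change, the level, the medium and the question asked. It sees no number of the calculation. We put the same drawing on the board, with the reacting atoms labelled: `O=C/[CH:2]=[CH:3]/[CH:4]=[CH:8]/CCC[CH:1]=[CH2:9]>>O=C[C@H:2]1[CH2:9][C@H:1]2CCC[C@H:8]2[CH:4]=[CH:3]1`.

As drawn, from left to right, this step is an intramolecular Diels-Alder reaction.

Let us walk along the chain, slowly. The aldehyde group is attached to C2. C3-C2 is drawn double, C4 joins C3, and C8-C4 is drawn double. Three methylene groups link C8 to C1, and C1-C9 is the double bond at the end of the chain, with C9 as the terminal methylene. As drawn, two bonds form, C8-C1 and C2-C9. C4-C3 rises to a double bond, while C3-C2, C8-C4 and C1-C9 each drop to a single bond. The product as drawn holds a six-membered ring fused to a five-membered ring, and the aldehyde group stays on the six-membered ring. The transition state we follow is cis, with the aldehyde carbonyl group s-trans to the C3-C2 double bond.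

Now the forecaster's thinking, as we would retell it at the board. The forecaster reasoned that the tether would hold C8 and C1 close together, so C8-C1 should be the shorter of the two forming bonds at the saddle point. It reasoned that the aldehyde would make C2 reluctant to close, so C2-C9 should stay the longer one. The forecaster thought the terminal alkene would give no strong electronic push. It thought the aldehyde would shift the orbitals of the diene in the wrong sense for such a partner. The forecaster reasoned that the tether should help and that closing the cis-fused ring should cost something. The forecaster inferred its barrier from these points. It concluded that the transition state should be central.

We open the calculation now, and we start with the distances. For the bond at the tether end, the optimised saddle point has a C8-C1 distance of 2.22 Å at the transition state, set beside a C8-C1 distance of 1.55 Å at the product end of the path. The blind forecast of 2.15 Å for C8-C1 at the transition state turned out 0.07 Å too short, which counts as a hit. The bond at the aldehyde end comes next, with a C2-C9 distance of 2.21 Å, set beside a C2-C9 distance of 1.54 Å at the product end of the path. The blind forecast of 2.35 Å for C2-C9 at the transition state turned out 0.14 Å too long, which counts as a hit.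

We turn from distances to bond orders and charges. By bond order is meant the Wiberg bond order in the IAO basis, by charge the IAO charge, at B3LYP-D3(BJ)/def2-SVP. The bond order of C8-C1 at the transition state, 0.38, and that of C2-C9, 0.38, are about the same. The four carbons of the diene show a C4-C3 bond order of 1.45 at the transition state, a C8-C4 bond order of 1.42 and a C3-C2 bond order of 1.38. The alkene part has a C1-C9 bond order of 1.49. The terminal carbon of the alkene carries -0.29 e on C9 at the reactant end of the path and -0.25 e on C9 at the transition state. Its partner carries -0.12 e on C1 at the reactant end of the path and -0.13 e on C1 at the transition state.

How far along are the new bonds? The two forming bonds have made 38% of their change in bond order on average, with a synchronicity of 1.00 at the transition state. Along the path the bonds change in one stage, and along the path C8-C1 and C2-C9 change together. Where on the path does the saddle point stand, then? The blind forecast that the transition state would be central does not hold: the transition state is early.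

That leaves the energies, and we fix the convention on the board before writing any of them: here the level is ωB97M-V/def2-TZVP//B3LYP-D3(BJ)/def2-SVP in the gas phase, energies are told in electronic energy and a barrier is measured from the minimum at the reactant end of the path, save where something else is named. The whole step comes with a -35.7 kcal/mol reaction energy between the minima at the two ends of the path, in electronic energy at ωB97M-V/def2-TZVP//B3LYP-D3(BJ)/def2-SVP in the gas phase. Before the height of the barrier itself, we take up one side question. At B3LYP-D3(BJ)/def2-SVP, in electronic energy, the SMD (solvation model based on density) continuum model of toluene in place of the gas phase moves the barrier, counted from the reactant at its lowest located minimum, by 0.6 kcal/mol: the two values count as about the same. At B3LYP-D3(BJ)/def2-SVP, in electronic energy, the SMD (solvation model based on density) continuum model of acetonitrile in place of the gas phase moves the barrier, counted from the reactant at its lowest located minimum, by 0.9 kcal/mol: the two values count as about the same.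

Now the question we have been walking toward: how high is the barrier? On the geometries optimised at B3LYP-D3(BJ)/def2-SVP, the saddle point's and those of the minima on both sides, the barrier in electronic energy above the minimum at the reactant end of the path in the gas phase comes to 19.5 kcal/mol at B3LYP-D3(BJ)/def2-SVP, 22.1 kcal/mol at M06-2X/6-311+G(d,p), 20.9 kcal/mol at M06-2X/6-31G(d), 24.7 kcal/mol at ωB97X-D/6-311+G(d,p) and 23.7 kcal/mol at ωB97M-V/def2-TZVP. The blind forecast of 27.0 kcal/mol for the barrier in electronic energy above the minimum at the reactant end of the path at ωB97M-V/def2-TZVP//B3LYP-D3(BJ)/def2-SVP in the gas phase turned out 3.3 kcal/mol too high.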